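`COC(=O)C[C:7]1([Cl:6])[N:1]=[N:5]1>>COC(=O)C[C:7][Cl:6].[N:1]#[N:5]`

`FC(F)(F)OC[C:7]1([Cl:6])[N:1]=[N:5]1>>FC(F)(F)OC[C:7][Cl:6].[N:1]#[N:5]`

The pair shown is made of two reactions of a single class: from left to right as drawn, a loss of dinitrogen from a diazirine to a carbene each time.

The methoxycarbonyl member and the trifluoromethoxy member both have on the left-hand side a single molecule built on the same three-membered ring of C7, N1 and N5, with a double bond between N1 and N5 and the chlorine atom Cl6 on C7. On the right-hand side of each reaction stand two separate molecules: dinitrogen and a carbene. For both members the change in bonds is the same. C7-N1 and C7-N5 break, and the ring is gone. N1-N5 rises to a triple bond, and N1 and N5 form a molecule of their own. C7 ends up bonded to Cl6 and to a methylene carbon alone. The one group that is changed stands on that methylene carbon. In the methoxycarbonyl member it is the methoxycarbonyl group, attached through its carbonyl carbon. In the trifluoromethoxy member it is the trifluoromethoxy group, attached through its oxygen. On both sides of each reaction, the methylene carbon separates this group from C7, and the group holds none of the atoms whose bonds change.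

Right-hand side less left-hand side, taken between the separate, relaxed molecules of the two sides: that is either member's reaction energy; only the medium changes; the reaction energies stay electronic and at B3LYP-D3(BJ)/def2-SVP; lower means further towards the negative; at 1.0 kcal/mol or less apart, two reaction energies are too close to call; in the solvent model no structure is relaxed again: reactants and products stand as optimised in the gas phase.

Taken in the gas phase, the reaction energy is 15.0 kcal/mol in the methoxycarbonyl member's case and 11.7 kcal/mol in the trifluoromethoxy member's: a difference of 3.3 kcal/mol, and the trifluoromethoxy member lies lower.

In a conductor-like polarizable continuum model of toluene the reaction energy of the methoxycarbonyl member is 14.2 kcal/mol and that of the trifluoromethoxy member 10.5 kcal/mol; the difference comes to 3.7 kcal/mol, and the lower value belongs to the trifluoromethoxy member.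

The difference, the trifluoromethoxy member's reaction energy less the methoxycarbonyl member's, is what a formal exchange would cost or give: the trifluoromethoxy member's reaction forwards together with the methoxycarbonyl member's backwards.

The step from the gas phase to the conductor-like model of toluene changes the reaction energy of the methoxycarbonyl member by -0.8 kcal/mol and that of the trifluoromethoxy member by -1.2 kcal/mol; the difference between the two changes by 0.4 kcal/mol, from -3.3 kcal/mol to -3.7 kcal/mol.

From 57 reactions of this class 75 pairs were formed and counted: the median shift of a reaction energy is 0.9 kcal/mol in size, the median change of a difference 0.1 kcal/mol; eight in ten differences change by 0.3 kcal/mol or less; ranking is possible in the gas phase for 55 pairs: in the conductor-like model of toluene the ranking comes out the same in 54, opposite in none, too close to call in 1; that count includes this pair.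

Looking ahead to the next pair of this class, the difference in the conductor-like model of toluene can be put equal to the one in the gas phase, a rule that is off by 0.3 kcal/mol or less eight times out of ten; in 54 of the 55 ranked pairs the lower member stays the same; single reaction energies are shifted at least twice as much, 0.9 kcal/mol against 0.1 kcal/mol in the median; what is measured is the change of medium, not the error of the continuum model.

This pair's own difference changes by 0.4 kcal/mol between the two settings, outside the rule's 0.3 kcal/mol; in the gas phase as in the conductor-like model of toluene, the lower reaction energy belongs to the trifluoromethoxy member.

How often such an estimate holds was counted on some computed cases of the class; for further cases it may hold less often.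

With the geometries unchanged, a better level, ωB97M-V/def2-TZVP, gives gas-phase reaction energies of +8.6 kcal/mol for the methoxycarbonyl member and +5.5 kcal/mol for the trifluoromethoxy member.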